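Seeing `[CH2:7]=[O+:1][O-:6].C[OH:9]>>C[O:9][CH2:7][O:1][OH:6]`, the forecaster thought of C7 as strongly electrophilic because O1 beside it carried a formal positive charge, and it thought of O6 as anionic and basic. The step drawn here, read from left to right, is a gas-phase addition of the O-H bond of a single water or alcohol molecule across a carbonyl oxide. Partner A is `[CH2:7]=[O+:1][O-:6]`, which bears O1, O6 and C7, and partner B is `C[OH:9]`, which bears H9 and O9. As drawn, C7 carries two hydrogens and a double bond to O1, while O9 carries a methyl group and H9. C7-O9 forms, H9 moves over as O9-H9 breaks and O6-H9 forms, and C7-O1 drops to a single bond. The two oxygens of partner A stay joined throughout, and the product bears its new hydrogen on the terminal oxygen.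

The forecaster reasoned that O9 would arrive as a nucleophile with its acidic proton already in place. It pictured one cyclic arrangement in which charge would never have to build up as an isolated zwitterion. The forecaster argued that the dipole was highly polarized and that nucleophile and proton would be delivered in a single motion. From this it concluded that the barrier above the separated molecules should be small. The two partners were expected to settle first into a complex lying beneath the free molecules, and the transition state should stand only a short climb above that complex. At the saddle point C7-O9 was expected to be still long, since the carbon seemed soft and the attack easy. O9-H9 should be only slightly stretched, with O6 beginning to pull on H9 and the bond not yet broken. The forecaster judged that a small barrier and a strongly exothermic formation of new sigma bonds, at the expense of a weak dipolar pi system, should make the transition state early.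

The calculation can now be taken point by point, beginning with the character of the path. The path has a single stage. The saddle point on it has a single imaginary frequency of 297i cm-1. Of the stretching of the three forming and breaking bonds in the imaginary mode, C7-O9 makes up 51%, and of the stretching of the three forming and breaking bonds in the imaginary mode, O6-H9 makes up 44%.

The question of height comes next, and it needs a convention. Energies are given in electronic energy at ωB97M-V/def2-TZVP//B3LYP-D3(BJ)/def2-SVP in the gas phase, unless something else is named, and a barrier is counted from the separated molecules. For the step as a whole the calculation gives a reaction energy in electronic energy between the separate, relaxed molecules of the two sides at ωB97M-V/def2-TZVP//B3LYP-D3(BJ)/def2-SVP in the gas phase that comes to -56.0 kcal/mol. The climb out of the encounter of the two molecules is a barrier of 2.4 kcal/mol in electronic energy above the complex of the two partners at ωB97M-V/def2-TZVP//B3LYP-D3(BJ)/def2-SVP in the gas phase. Against that stands a barrier of -8.5 kcal/mol in electronic energy above the separated molecules at ωB97M-V/def2-TZVP//B3LYP-D3(BJ)/def2-SVP in the gas phase. The blind forecast of 2.0 kcal/mol for the barrier in electronic energy above the separated molecules at ωB97M-V/def2-TZVP//B3LYP-D3(BJ)/def2-SVP in the gas phase lies 10.5 kcal/mol over the calculated value.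

Geometry is the second matter. The optimised structure has C7-O9 at 2.06 Å at the transition state; the forecast of 1.95 Å for C7-O9 is 0.11 Å shorter than the calculated value and counts as a hit. The path ends with C7-O9 at 1.39 Å at the product end of the path. The proton's departure from the alcohol oxygen is the next thing to examine. The path opens with O9-H9 at 0.98 Å at the reactant end of the path, and the saddle point has O9-H9 at 1.04 Å at the transition state. The forecast of 1.06 Å for O9-H9 is 0.02 Å longer than the calculated value and counts as a hit. On the receiving side the computed structure has O6-H9 at 1.57 Å, and the path closes with O6-H9 at 0.97 Å at the product end of the path.

What of the frontier orbitals of the two partners? The gap from the HOMO of partner B to the LUMO of partner A at B3LYP-D3(BJ)/def2-SVP, 4.7 eV, is smaller than the gap from the HOMO of partner A to the LUMO of partner B at B3LYP-D3(BJ)/def2-SVP, 8.1 eV. The remaining questions concern electrons in the bonds. By bond order is meant the Wiberg bond order in the IAO basis, by charge the IAO charge, at B3LYP-D3(BJ)/def2-SVP. How much charge has crossed between the partners at the saddle point? Partner A has taken up 0.08 e of charge at the transition state, and partner B has given up 0.08 e of charge at the transition state. The bonds themselves are described by a bond order of 0.31 for C7-O9 at the transition state, a bond order of 0.22 for O6-H9 and a bond order of 0.66 for O9-H9. Beside these stands a bond order of 1.47 for C7-O1.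

How far have the bonds come? C7-O9 has made 28% of its change in bond order, and O6-H9 has made 15% of its change in bond order. O9-H9 has made 15% of its change in bond order. On average the three forming and breaking bonds stand at 19% of their change in bond order. On the position of the saddle point along the path, the blind forecast that the transition state would be early holds: the saddle point is early.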